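An imine group and two hydroxyl groups sit on the open chain of the reactant in `[H]/[N:1]=[CH:2]/C(O)[CH:8]([OH:3])[CH2:7]C>>C[CH2:7][CH:2](C(O)[CH:8]=[O:3])[NH2:1]`. The steps classed with this one are steps that start from one molecule, taken from a public data set and computed anew; they share one pattern of bonds with it: a carbon-carbon bond forms, a hydrogen-nitrogen bond forms, a carbon-carbon bond breaks, a hydrogen-oxygen bond breaks, a carbon-oxygen single bond becomes a double bond and a carbon-nitrogen double bond becomes a single bond. The class takes in which changing bonds share an atom and leaves out all else in a structure; in size the members go up to 10 non-hydrogen atoms. In the reactant, N1 carries one hydrogen and is doubly bonded to C2, the imine carbon. C2 bears one hydrogen and is joined to a carbon that carries one of the two hydroxyl groups, and that carbon links C2 to C8. C8 bears one hydrogen, the other hydroxyl group, made up of O3 and H3, and an ethyl group whose methylene carbon is C7. C7 carries two hydrogens and a methyl group. In the step, C8-C7 breaks and C2-C7 forms, and O3-H3 breaks and N1-H3 forms. C8-O3 rises to a double bond and C2-N1 drops to a single bond. At the saddle point the six reacting atoms N1, C2, C7, C8, O3 and H3 form a ring. In the product, the new C2-C7 bond places the ethyl group on C2, which also bears an amino group containing N1 and H3, one hydrogen and the hydroxyl-bearing carbon. C8 is now an aldehyde carbon, with O3 as its carbonyl oxygen. Measured from the minimum at the reactant end of the path, the two barriers share one level, B3LYP-D3(BJ)/def2-SVP, which also gave geometries and harmonic frequencies; the gas counts as ideal, 1 atm, 298.15 K; in this class one molecule passes through the saddle point. A free energy of activation holds more than the electronic barrier: the changes in zero-point energy and thermal enthalpy, and the entropy change times minus the temperature. A correction of -3.2 kcal/mol leads from this step's barrier of 59.0 kcal/mol in electronic energy to 55.8 kcal/mol in free energy. Counted over 30 of the class's steps, the correction has a median of -2.8 kcal/mol; the middle four fifths reach from -4.2 kcal/mol to -1.8 kcal/mol; the step told here lies inside that range. On a further step of the class take 2.8 kcal/mol off the electronic barrier and keep a margin of 1.4 kcal/mol: that held in at least four of five counted steps. Checked on this step itself: 56.2 kcal/mol from the rule, 55.8 kcal/mol from the calculation, a distance of 0.4 kcal/mol, inside the margin.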